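Faced with `N#C[C:10]1=[C:9](C2CCCC2)[O:2][C:7](=[O:1])[C:4]1=[O:8]>>N#C[C:10]([C:9](C1CCCC1)=[O:2])=[C:4]=[O:8].[C-:7]#[O+:1]`, the forecaster pictured C7 and its oxygen O1 as the part that would leave. The other four ring atoms should then unfold into a ketene.

The step drawn here, read from left to right, is a loss of carbon monoxide from a furan-2,3-dione to an alpha-oxoketene.

What does the drawing itself settle? The ring has five atoms: O2, C7, C4, C10 and C9. C7 carries O1, C4 carries O8, C10 carries the cyano group and C9 carries the cyclopentyl group. O2-C7 and C7-C4 break, and no new bond forms. The drawing leaves three things open: how far each breaking bond stretches at the transition state, where that point lies along the path, and how high it stands.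

The forecaster reasoned that C7-C4 links two adjacent carbonyl carbons and is already weakened. It expected that bond to stretch a good way at the transition state. O2-C7 should lengthen only moderately from its starting value. The forecaster reasoned that a free small molecule among the products would drive the step forward. It judged the transition state central, with one bond largely broken and the other partly intact. It expected the cyano group on C10 to conjugate with the forming ketene and ease the barrier somewhat. The forecaster guessed a figure for that barrier from thermal decarbonylations of such ring diones.

Start with the saddle point itself: the calculation locates it with a single imaginary frequency of 163i cm-1. What has to be known next is the geometry of the bond between O2 and C7. The optimised structures show an O2-C7 distance of 1.40 Å at the reactant end of the path and an O2-C7 distance of 2.17 Å at the transition state. The forecast of 1.70 Å for O2-C7 was 0.47 Å too short.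

The second breaking bond faces the same question. Along the path it goes from a C7-C4 distance of 1.56 Å at the reactant end of the path to a C7-C4 distance of 2.16 Å at the transition state. The forecast of 2.10 Å for C7-C4 was 0.06 Å too short, which counts as a hit.

A distance is one measure, and the bonding that remains at that point is another. Bond orders are Wiberg bond orders in the IAO basis and charges are IAO charges, at B3LYP-D3(BJ)/def2-SVP. The saddle point carries a bond order of 0.18 for O2-C7 at the transition state and a bond order of 0.30 for C7-C4. How far is that along the way? O2-C7 has covered 81% of the way to its product bond order, and C7-C4 has covered 66% of the way to its product bond order. On average the two breaking bonds stand at 74% of their change in bond order. The blind forecast that the transition state would be central does not hold: the saddle point is late.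

Does the path pause between the two ruptures? The path runs in one stage, and the calculation reports a synchronicity of 0.90 at the transition state. What, then, does the motion across the saddle consist of? O2-C7 makes up 31% of the stretching of the two breaking bonds in the imaginary mode, and C7-C4 makes up 69% of the stretching of the two breaking bonds in the imaginary mode.

The neighbouring bonds deserve a check too, since the departing fragment and the ketene both have to take shape. At the saddle point the calculation has a bond order of 2.44 for C7-O1 at the transition state, a bond order of 1.39 for C4-C10 and a bond order of 2.03 for C4-O8. On the other side of the ring stand a bond order of 1.69 for O2-C9 and a bond order of 1.08 for C10-C9.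

What remains is energy. Here the level is ωB97M-V/def2-TZVP//B3LYP-D3(BJ)/def2-SVP in the gas phase, energies are told in free energy (low modes after Grimme, 1 M) and a barrier is measured from the reactant at its lowest located minimum, save where something else is named. Where do the products lie? The calculation arrives at a reaction energy of 1.9 kcal/mol in free energy (low modes after Grimme, 1 M) between the separate, relaxed molecules of the two sides at ωB97M-V/def2-TZVP//B3LYP-D3(BJ)/def2-SVP in the gas phase.

How firm is the height of the saddle point? One set of structures, the saddle point and the minima on both sides as optimised at B3LYP-D3(BJ)/def2-SVP, gives a barrier in free energy (low modes after Grimme, 1 M) above the reactant at its lowest located minimum in the gas phase of 24.7 kcal/mol at B3LYP-D3(BJ)/def2-SVP, 23.0 kcal/mol at M06-2X/6-311+G(d,p), 25.8 kcal/mol at M06-2X/6-31G(d), 24.3 kcal/mol at M06-2X/def2-TZVP and 23.5 kcal/mol at ωB97M-V/def2-TZVP. The blind forecast of 27.0 kcal/mol for the barrier in free energy (low modes after Grimme, 1 M) above the reactant at its lowest located minimum at ωB97M-V/def2-TZVP//B3LYP-D3(BJ)/def2-SVP in the gas phase was 3.5 kcal/mol too high.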